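Which groups sit on or next to the reacting atoms of `CC(=O)[C:5]#[N+:8][O-:3].CC[C:7]#[C:1]C(=O)OC>>CC[c:7]1[o:3][n:8][c:5](C(C)=O)[c:1]1C(=O)OC`? In the nitrile oxide `CC(=O)[C:5]#[N+:8][O-:3]`, C5 carries an acetyl group, bonded through its carbonyl carbon. C5 is triple-bonded to N8, N8 bears a formal positive charge, and O3, bonded to N8, bears a formal negative charge. In the alkyne `CC[C:7]#[C:1]C(=O)OC`, a triple bond joins C7 to C1. C7 carries an ethyl group, and C1 carries a methyl ester group, bonded through its carbonyl carbon.

As drawn, from left to right, this step is a 1,3-dipolar cycloaddition of a nitrile oxide to an alkyne.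

Which atoms of one molecule meet which atoms of the other? The chain C5, N8, O3 has C5 and O3 as its ends, and the alkyne offers C1 and C7. Two bonds form: C5-C1 joins the carbon with the acetyl group to the carbon with the ester group, and O3-C7 joins the oxygen to the carbon with the ethyl group.

What shape do the reacting atoms take at the saddle point? There, C5, N8, O3, C7 and C1 form a ring of five atoms.

What is new in the product `CC[c:7]1[o:3][n:8][c:5](C(C)=O)[c:1]1C(=O)OC`? It has a five-membered ring, closed by the two new bonds. The former triple bonds C5-N8 and C1-C7 are both bonds of this ring, and N8 and O3 are neighbours in it. Neither N8 nor O3 has a formal charge as drawn. C5 now bears the acetyl group and the ring bond to C1, while C7 bears the ethyl group and the ring bond to O3.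

Geometries from B3LYP-D3(BJ)/def2-SVP; on them electronic energies in the gas phase, barriers from the separated molecules. 12.8 kcal/mol at M06-2X/def2-TZVP, 10.1 kcal/mol at ωB97M-V/def2-TZVP: this step's barrier moves by -2.7 kcal/mol between the two. Eight of ten of the 111 steps of its class computed alike show a move between -3.8 kcal/mol and -1.5 kcal/mol, with a median of -2.9 kcal/mol: this step lies inside that span. In eight of ten or more of these steps the class's median, added to the barrier at M06-2X/def2-TZVP, gave the barrier at ωB97M-V/def2-TZVP to within 1.4 kcal/mol: on a next step of the class computed alike allow for that much. This step's own sum, 9.9 kcal/mol, misses its barrier at ωB97M-V/def2-TZVP by 0.2 kcal/mol: within the allowance; without the median added the miss is 2.7 kcal/mol; this step is itself among the 111 steps counted.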